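`CC[C:5]#[N+:6][N-:3]C.CC(C)[C:4]#[CH:9]`

What happens to these two molecules as they react, and where on the way is the transition state?

Good question; let us begin with the ring of atoms in which the bonds change. Five atoms make it up, and going round they are C5, N6, N3, C4 and C9. Here is the reaction as drawn, so that you can find each of them: `CC[C:5]#[N+:6][N-:3]C.CC(C)[C:4]#[CH:9]>>CC[c:5]1[n:6][n:3](C)[c:4](C(C)C)[cH:9]1`.

As drawn, from left to right, this step is a 1,3-dipolar cycloaddition of a nitrile imine to an alkyne.

Take the reactant `CC[C:5]#[N+:6][N-:3]C`. C5 carries the ethyl group and is joined by a triple bond to N6, which bears the positive charge. N6 is joined to N3, which bears the negative charge and the methyl group. Now the other reactant, `CC(C)[C:4]#[CH:9]`. C4 carries the isopropyl group and is joined by a triple bond to C9, which carries a hydrogen. In the product, `CC[c:5]1[n:6][n:3](C)[c:4](C(C)C)[cH:9]1`, C5 keeps the ethyl group, N3 the methyl group and C4 the isopropyl group, and the five atoms are closed into a ring. Reading the labels across the arrow, two bonds must form: C5-C9 and N3-C4.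

Before we walk along the path, we need to agree on what the numbers mean. What follows is electronic energy at B3LYP-D3(BJ)/def2-SVP in the gas phase, with each barrier counted from the complex of the two partners, wherever nothing else is named. For the bonds, bond orders are Wiberg bond orders in the IAO basis. The path runs in one stage.

Let us walk it from the reactant end, watching the pair C5 and C9 and the pair N3 and C4. Once 2% of the stretch of the path in which the bonds change lies behind, the electronic energy at B3LYP-D3(BJ)/def2-SVP in the gas phase has come to 6.6 kcal/mol above the complex of the two partners; C5-C9 measures 2.57 Å (bond order 0.08), N3-C4 measures 2.70 Å (0.07).

Where does the transition state lie? The transition state lies at 19% of the stretch of the path in which the bonds change. And how high does it stand? The calculation gives an 8.7 kcal/mol barrier at B3LYP-D3(BJ)/def2-SVP in the gas phase, in electronic energy, above the complex of the two partners. Beside that comes a 10.7 kcal/mol barrier at ωB97M-V/def2-TZVP//B3LYP-D3(BJ)/def2-SVP in the gas phase, in electronic energy, above the complex of the two partners. How far have the two forming bonds come at that point? The two forming bonds have made 15% of their change in bond order at the transition state, on average: by that measure (under 40% early, over 60% late) it is early; where it lies on the way, in per cent of the stretch, is another measure.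

Keep going along the path and turn back to the same pairs of atoms, C5 with C9 and N3 with C4. Once 48% of the stretch of the path in which the bonds change lies behind, the electronic energy at B3LYP-D3(BJ)/def2-SVP in the gas phase has come to 9.2 kcal/mol below the complex of the two partners; C5-C9 measures 1.88 Å (bond order 0.74), N3-C4 measures 2.16 Å (0.56). The point at 48% of that stretch is not the path's end: its energy stands 96.6 kcal/mol above the minimum at the product end of the path. The step has a reaction energy of -105.8 kcal/mol at B3LYP-D3(BJ)/def2-SVP in the gas phase, in electronic energy, between the minima at the two ends of the path.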